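The question is how high the barrier of this step stands and how that number depends on the kind of energy quoted. The nitrone `CC[N+:6](=[CH2:2])[O-:3]` has a bare methylene end, C2, on N6, and N6 also bears an ethyl group and the oxygen O3. The alkene `C[C:7](C1OCCO1)=[CH2:5]` has a methylene end, C5, double-bonded to C7, and C7 bears a methyl group and a dioxolane ring. The step as drawn is `CC[N+:6](=[CH2:2])[O-:3].C[C:7](C1OCCO1)=[CH2:5]>>CC[N:6]1[CH2:2][CH2:5][C@:7](C)(C2OCCO2)[O:3]1`. As drawn, from left to right, this step is a 1,3-dipolar cycloaddition of a nitrone to an alkene. The new bonds are C2-C5 and O3-C7, and they close a five-membered ring containing N6. In the same step C2-N6 drops to a single bond, and C5-C7 drops to a single bond.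

From the structures one would expect a reactive nitrone, open at C2. The forecaster judged the alkene electronically rather neutral, lacking a strongly activating conjugating substituent. The forecaster argued that forming O3-C7 at a carbon that becomes quaternary should raise the barrier somewhat. The forecaster concluded that the barrier should stand somewhat above that of a nitrone adding to a monosubstituted terminal alkene. The forecaster reasoned that trading two pi bonds for two sigma bonds should make the step run downhill, and that the new carbon-oxygen bond to a tertiary carbon should be strong. It assumed that the quaternary centre and the eclipsing in the saturated ring should temper the reaction energy slightly.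

For the numbers, here the level is ωB97M-V/def2-TZVP//B3LYP-D3(BJ)/def2-SVP in the gas phase, energies are told in electronic energy and a barrier is measured from the separated molecules, save where something else is named. The calculation finds an 11.3 kcal/mol barrier at ωB97M-V/def2-TZVP//B3LYP-D3(BJ)/def2-SVP in the gas phase, in electronic energy, above the separated molecules. The blind forecast of 17.5 kcal/mol for the barrier in electronic energy above the separated molecules at ωB97M-V/def2-TZVP//B3LYP-D3(BJ)/def2-SVP in the gas phase lies 6.2 kcal/mol over the calculated value.

The first correction is the zero-point energy, which yields a 12.7 kcal/mol barrier at ωB97M-V/def2-TZVP//B3LYP-D3(BJ)/def2-SVP in the gas phase, in electronic energy with zero-point energy, above the separated molecules. Going from electronic energy to electronic energy with zero-point energy at B3LYP-D3(BJ)/def2-SVP in the gas phase raises the barrier, counted from the separated molecules, by 1.4 kcal/mol. Enthalpy comes next, with a 12.2 kcal/mol barrier at ωB97M-V/def2-TZVP//B3LYP-D3(BJ)/def2-SVP in the gas phase, in enthalpy, above the separated molecules. Going from electronic energy to enthalpy at B3LYP-D3(BJ)/def2-SVP in the gas phase moves the barrier, counted from the separated molecules, by 0.9 kcal/mol: the two values count as about the same. Free energy then brings a 25.8 kcal/mol barrier at ωB97M-V/def2-TZVP//B3LYP-D3(BJ)/def2-SVP in the gas phase, in free energy (harmonic, 1 atm), above the separated molecules. Going from electronic energy to free energy (harmonic, 1 atm) at B3LYP-D3(BJ)/def2-SVP in the gas phase raises the barrier, counted from the separated molecules, by 14.5 kcal/mol.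

The treatment of low modes after Grimme gives each vibration an entropy between that of a harmonic oscillator and that of a free rotor, closer to the rotor the softer the vibration, while zero-point energy and enthalpy stay harmonic. With that treatment the saddle point stands at a 26.4 kcal/mol barrier at ωB97M-V/def2-TZVP//B3LYP-D3(BJ)/def2-SVP in the gas phase, in free energy (low modes after Grimme, 1 atm), above the separated molecules. Going from electronic energy to free energy (low modes after Grimme, 1 atm) at B3LYP-D3(BJ)/def2-SVP in the gas phase raises the barrier, counted from the separated molecules, by 15.1 kcal/mol.

The standard state comes last, and the harmonic treatment then gives a 23.9 kcal/mol barrier at ωB97M-V/def2-TZVP//B3LYP-D3(BJ)/def2-SVP in the gas phase, in free energy (harmonic, 1 M), above the separated molecules. Going from electronic energy to free energy (harmonic, 1 M) at B3LYP-D3(BJ)/def2-SVP in the gas phase raises the barrier, counted from the separated molecules, by 12.6 kcal/mol. The low-mode treatment gives a 24.5 kcal/mol barrier at ωB97M-V/def2-TZVP//B3LYP-D3(BJ)/def2-SVP in the gas phase, in free energy (low modes after Grimme, 1 M), above the separated molecules. Going from electronic energy to free energy (low modes after Grimme, 1 M) at B3LYP-D3(BJ)/def2-SVP in the gas phase raises the barrier, counted from the separated molecules, by 13.2 kcal/mol.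

The step leads to the ring product. The geometry level reports a -25.1 kcal/mol reaction energy at B3LYP-D3(BJ)/def2-SVP in the gas phase, in electronic energy, between the minima at the two ends of the path. The path ends with a -30.6 kcal/mol reaction energy at ωB97M-V/def2-TZVP//B3LYP-D3(BJ)/def2-SVP in the gas phase, in electronic energy, between the minima at the two ends of the path. The calculation also holds a -37.9 kcal/mol reaction energy at ωB97M-V/def2-TZVP//B3LYP-D3(BJ)/def2-SVP in the gas phase, in electronic energy, between the separate, relaxed molecules of the two sides. The blind forecast of -31.0 kcal/mol for the reaction energy in electronic energy between the separate, relaxed molecules of the two sides at ωB97M-V/def2-TZVP//B3LYP-D3(BJ)/def2-SVP in the gas phase lies 6.9 kcal/mol over the calculated value.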